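The reaction as drawn is `N1=C(c2ccccc2O)NC[C@]12C1CC[N:6](C2)CC1.C=C[CH2:9][Br:2]>>C=C[CH2:9][N@+:6]12CC[C@H](CC1)[C@]1(CNC(c3ccccc3O)=N1)C2.[Br-:2]`. N6 is a bridgehead nitrogen of a bicyclic amine, bonded to three methylene carbons and carrying no hydrogen. One of those methylene carbons is bonded to a spiro carbon, and a second bridgehead carbon sits next to that spiro carbon. The spiro carbon also belongs to a five-membered ring with two nitrogens, and this ring bears a phenol group on the carbon between those nitrogens. On the other partner, C9 is a methylene carbon with Br2 on one side and a vinyl group on the other. The step is a displacement of halide from an alkyl halide by a tertiary amine. In the product, N6 bears four carbons and a formal positive charge, and Br2 is a bromide anion. N6-C9 forms and C9-Br2 breaks. The hydroxyl group, the vinyl group and the five-membered ring keep all their bonds as drawn.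

What, then, are the distances around C9, and how do N6, C9 and Br2 stand relative to one another? The allyl bromide has C9-Br2 at 1.96 Å in the path's first minimum. The saddle point shows N6-C9 measuring 1.97 Å and C9-Br2 at 2.55 Å in the transition structure, with N6-C9-Br2 at 164° in the transition structure. The optimised structure on the product side has an N6-C9 length of 1.51 Å at the product end of the path.

How much bonding do the two partners share at C9 in the saddle point? Here GFN2-xTB gave charges and Wiberg bond orders. The transition state carries a bond order of 0.35 for N6-C9 in the transition structure and a bond order of 0.45 for C9-Br2. Which partner supplies the electrons? In the calculation, the substrate has given up charge at the transition state, and the allyl bromide has taken up charge at the saddle point.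

How high does the step climb? Barriers start from the two partners' complex, as gas-phase electronic energy, unless said otherwise. Both geometries and energies were computed with the neural network potential OrbMol v2. For this displacement the calculation returns a 24.0 kcal/mol barrier. One starting conformer underlies the barrier. The potential stands in for ωB97M-V with def2-TZVPD.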